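`C/[N:8]=[N+:6](\C)[N-:9]C(=O)C(F)(F)F.CO[C:4]#[C:7]C`

Notes on this step. To make: N8-C7 and N9-C4. To break outright: nothing as drawn. N8-N6 drops to a single bond, and C7-C4 is drawn triple on the left and double on the right.

The reaction as drawn: `C/[N:8]=[N+:6](\C)[N-:9]C(=O)C(F)(F)F.CO[C:4]#[C:7]C>>CO[C:4]1=[C:7](C)[N:8](C)[N:6](C)[N:9]1C(=O)C(F)(F)F`. As drawn, from left to right, this step is a 1,3-dipolar cycloaddition of an azimine to an alkyne.

In the azimine `C/[N:8]=[N+:6](\C)[N-:9]C(=O)C(F)(F)F` the three nitrogens form a chain with N6 in the middle. N6 carries a methyl group and the formal positive charge. N8, at one end of the chain, carries a methyl group and is double-bonded to N6. N9, at the other end, carries the formal negative charge and the trifluoroacetyl group. In the alkyne `C[C:7]#[C:4]OC` C4 carries the methoxy group and C7 carries a methyl group. The two ends of the nitrogen chain are the atoms that take the new bonds: N8-C7 joins a methyl-bearing nitrogen to the methyl-bearing carbon, and N9-C4 joins the acylated nitrogen to the methoxy-bearing carbon.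

The product `CO[C:4]1=[C:7](C)[N:8](C)[N:6](C)[N:9]1C(=O)C(F)(F)F` has a five-membered ring. Going round it: C4, C7, N8, N6, N9, back to C4. C4 and C7 keep their substituents, and the ring has a double bond between them. The formal charges on N6 and N9 are gone in the drawing.

Two conventions for these notes. Energies are given in electronic energy at B3LYP-D3(BJ)/def2-SVP in the gas phase, unless something else is named, and a barrier is counted from the complex of the two partners. Bond orders are Wiberg bond orders in the IAO basis.

The atoms to keep an eye on are the pairs N8, C7 and N9, C4. 24% into the stretch of the path in which the bonds change, the electronic energy at B3LYP-D3(BJ)/def2-SVP in the gas phase stands at 14.4 kcal/mol above the complex of the two partners; N8-C7 is 2.28 Å long (bond order 0.21), N9-C4 is 2.48 Å long (0.13).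

Where does the transition state lie? The transition state comes at 36% of the stretch of the path in which the bonds change. Judged by how far the bond changes have come, the transition state is early.

How high does it stand? It comes out as a barrier of 15.8 kcal/mol in electronic energy above the complex of the two partners at B3LYP-D3(BJ)/def2-SVP in the gas phase. Beside it stands a barrier of 20.5 kcal/mol in electronic energy above the complex of the two partners at ωB97M-V/def2-TZVP//B3LYP-D3(BJ)/def2-SVP in the gas phase. The path has a single stage.

What do N8-C7 and N9-C4 look like on the product side of the transition state? 77% into the stretch of the path in which the bonds change, the electronic energy at B3LYP-D3(BJ)/def2-SVP in the gas phase stands at 12.3 kcal/mol below the complex of the two partners; N8-C7 is 1.56 Å long (bond order 0.94), N9-C4 is 1.87 Å long (0.66). The point at 77% of that stretch is not the path's end: its energy stands 39.7 kcal/mol above the minimum at the product end of the path. The calculation finds a reaction energy of -52.0 kcal/mol in electronic energy between the minima at the two ends of the path at B3LYP-D3(BJ)/def2-SVP in the gas phase.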